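`CO/[CH:7]=[CH:6]/[CH:5]=[CH2:2].CC(=O)OC[CH:9]=[O:8]`

The question is what replacing the acetoxymethyl group on C9 by a difluoromethyl group does to the step in which an aldehyde adds across a methoxy-substituted diene.

Drawn for the acetoxymethyl member, the reaction is `CO/[CH:7]=[CH:6]/[CH:5]=[CH2:2].CC(=O)OC[CH:9]=[O:8]>>CO[C@H:7]1[CH:6]=[CH:5][CH2:2][O:8][C@@H:9]1COC(C)=O`. The diene `[CH2:2]=[CH:5]/[CH:6]=[CH:7]/OC` is common to both members. Its C7 carries the methoxy group, and its other end, C2, is a methylene end. The aldehyde is `CC(=O)OC[CH:9]=[O:8]` in this member and `[O:8]=[CH:9]C(F)F` in the other, with C9 as its carbon and O8 as its oxygen. Two bonds form, C7-C9 and C2-O8, and a ring of six atoms closes in the product. C6-C5 rises to a double bond, while C7-C6, C5-C2 and C9-O8 each drop to a single bond. The varied group stands directly on C9, an atom that gains a bond. In one member the carbon attached to C9 bears two fluorines, and in the other it bears the ester oxygen.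

From these structures the forecaster reasoned that electrons would flow from the diene into the aldehyde. It reasoned that the barrier would drop as the aldehyde became more electron-poor. The forecaster judged that two fluorines would pull harder on C9 than one ester oxygen, which it mistakenly placed one atom further off, though that oxygen is as close to C9 as the fluorines are. The forecaster expected the difluoromethyl member to have the lower barrier, and it guessed a size for the gap between the two.

The level is ωB97M-V/def2-TZVP//B3LYP-D3(BJ)/def2-SVP in the gas phase, the energies are given in electronic energy and a barrier is counted from the separated molecules, unless something else is named. On the ordering of the two barriers, the blind forecast that the difluoromethyl member would have the lower barrier holds: the barrier in electronic energy above the separated molecules at ωB97M-V/def2-TZVP//B3LYP-D3(BJ)/def2-SVP in the gas phase for the acetoxymethyl member, 29.6 kcal/mol, is higher than that for the difluoromethyl member, 26.0 kcal/mol. The blind forecast of 3.0 kcal/mol for the gap by which the difluoromethyl member would lie below the other, both barriers taken in electronic energy above the separated molecules at ωB97M-V/def2-TZVP//B3LYP-D3(BJ)/def2-SVP in the gas phase, came out 0.6 kcal/mol too small, which counts as a hit. Set as a difference between the members, the barrier in electronic energy above the separated molecules at ωB97M-V/def2-TZVP//B3LYP-D3(BJ)/def2-SVP in the gas phase of the acetoxymethyl member lies 3.6 kcal/mol above that of the difluoromethyl member.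

Now the transition states. The transition state of each member is exo, its reacting atoms forming a ring of six atoms. The bond orders are of Wiberg's kind, in the IAO basis and the charges are IAO charges, at B3LYP-D3(BJ)/def2-SVP. The group stands on C9, and the bond to ask about next is C7-C9, then C2-O8. C7-C9 and C2-O8 are about equally far along at the transition state of the difluoromethyl member, and C7-C9 and C2-O8 are about equally far along at the transition state of the acetoxymethyl member. Along the path, the transition state is central in both members. Set side by side, the two members are about the same in the share of its change in bond order that C7-C9 has made, the share of its change in bond order that C2-O8 has made, the charge on C7, the charge on C2 and the charge on O8, all at the transition state. At the atom that carries the group, the charge on C9 at the transition state of the difluoromethyl member, 0.08 e, is more negative than that at the transition state of the acetoxymethyl member, 0.12 e.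

The step ends in the products `CO[C@H]1C=CCO[C@@H]1COC(C)=O` and `CO[C@@H]1C=CCO[C@H]1C(F)F`. For these two ends of the path, the reaction energy in electronic energy between the separate, relaxed molecules of the two sides at ωB97M-V/def2-TZVP//B3LYP-D3(BJ)/def2-SVP in the gas phase for the difluoromethyl member, -26.8 kcal/mol, is lower than that for the acetoxymethyl member, -24.2 kcal/mol. Last comes the level of the geometries, where the barrier in electronic energy above the separated molecules at B3LYP-D3(BJ)/def2-SVP in the gas phase for the difluoromethyl member, 18.3 kcal/mol, is lower than that for the acetoxymethyl member, 23.3 kcal/mol.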